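`CC[N:6]=[N+:7]=[N-:9].CC(=O)c1ccc([C:1]#[CH:4])cc1`

Let us start with the ring of five atoms in which the bonds change: N6, N7 and N9 from the azide, C1 and C4 from the alkyne. Here is the reaction as drawn: `CC[N:6]=[N+:7]=[N-:9].CC(=O)c1ccc([C:1]#[CH:4])cc1>>CC[n:6]1[n:7][n:9][c:1](-c2ccc(C(C)=O)cc2)[cH:4]1`. As drawn, from left to right, this step is a 1,3-dipolar cycloaddition of an azide to an alkyne.

Read the left side with me. In the azide, N6 carries the ethyl group and is doubly bonded to N7, and N7 is doubly bonded to N9. You see N7 drawn with a plus sign and N9 with a minus sign. In the alkyne, C1 and C4 are joined by a triple bond. C4 carries the hydrogen, and C1 carries the benzene ring, which has the acetyl group at its para position.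

Now the right side. Two bonds form, N6-C4 and N9-C1, so a ring closes. Walk around it and you meet N6, N7, N9, C1, C4 and then N6 again. C4 keeps its hydrogen, C1 keeps the benzene ring, and N6 keeps the ethyl group. The acetyl group is drawn alike on both sides.

The drawing leaves three things open: the height of the barrier, the place of the transition state on the path, and the energy at points along the way. We will walk along the path from the reactant end, and you need two conventions for that. What follows is electronic energy at B3LYP-D3(BJ)/def2-SVP in the gas phase, with each barrier counted from the complex of the two partners, wherever nothing else is named. Bond orders are Wiberg bond orders in the IAO basis and charges are IAO charges.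

The two bonds to watch are N6-C4 and N9-C1. 2% of the way along the stretch of the path in which the bonds change, the electronic energy at B3LYP-D3(BJ)/def2-SVP in the gas phase lies 13.7 kcal/mol above the complex of the two partners; N6-C4 measures 2.41 Å (bond order 0.08), N9-C1 measures 2.61 Å (0.06).

How high is the barrier? The calculation gives a 19.7 kcal/mol barrier in electronic energy above the complex of the two partners at B3LYP-D3(BJ)/def2-SVP in the gas phase, and beside it stands a 23.4 kcal/mol barrier in electronic energy above the complex of the two partners at ωB97M-V/def2-TZVP//B3LYP-D3(BJ)/def2-SVP in the gas phase.

Where does the transition state lie? The transition state lies at 29% of the stretch of the path in which the bonds change.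

Early or late, then? Early or late is judged here by the bond orders: on average the two forming bonds have come 22% of their way at the transition state (early under 40%, late over 60%), which makes it early; the place on the way, in per cent of the stretch, is a second measure. The path has a single stage.

Now look again at N6-C4 and N9-C1. 51% of the way along the stretch of the path in which the bonds change, the electronic energy at B3LYP-D3(BJ)/def2-SVP in the gas phase lies 10.9 kcal/mol above the complex of the two partners; N6-C4 measures 1.87 Å (bond order 0.64), N9-C1 measures 2.05 Å (0.56).

At 51% of that stretch the path is not yet at its end: the energy there lies 82.1 kcal/mol above the minimum at the product end of the path. The computed step as a whole has a -71.2 kcal/mol reaction energy in electronic energy between the minima at the two ends of the path at B3LYP-D3(BJ)/def2-SVP in the gas phase.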